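Start with the groups on the drawing, and keep your eye on the labelled atoms: `CC(=O)[C@@H]1[C@@H](C(F)(F)F)[C@H:9]2[C:6](=O)[O:5][C@@H:2]1[CH:7]=[CH:4]2>>O=[C:6]=[O:5].CC(=O)[C@@H]1[C@@H](C(F)(F)F)[CH:9]=[CH:4][CH:7]=[CH:2]1`. As drawn, from left to right, this step is a retro-Diels-Alder loss of carbon dioxide from the bicyclic adduct of a 2-pyrone and an alkene.

What sits at C9? You find a hydrogen, the carbonyl carbon C6, the alkene carbon C4, and a ring carbon that bears a trifluoromethyl group. And at C2? You find a hydrogen, the ring oxygen O5, the alkene carbon C7, and a ring carbon that bears an acetyl group. C6 carries a carbonyl oxygen as well as O5, which makes C6 and O5 the ester part of the molecule, while C4 and C7 each carry one hydrogen.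

What is the molecule on the left, then? It is a single bicycle with C9 and C2 as bridgeheads, spanned by three bridges of two atoms each: the ester pair, the alkene pair, and the pair of substituted ring carbons. Count round any two bridges and you get a six-membered ring.

And on the right? You have two molecules. One is carbon dioxide, built from C6, O5 and the carbonyl oxygen. The other is a six-membered carbon ring with the acetyl and trifluoromethyl groups on neighbouring ring carbons.

Which bonds are gone? C9-C6 breaks and C2-O5 breaks, and these are the two bonds that tie the ester pair to the rest of the bicycle. What is new? C9-C4 rises to a double bond, C7-C2 rises to a double bond, and C4-C7 drops to a single bond. O5-C6 rises to a double bond as well, in the carbon dioxide.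

The geometries come from B3LYP-D3(BJ)/def2-SVP and stay the same at both levels; reaction energies are differences between the separate, relaxed molecules of the two sides; electronic energies in the gas phase are used throughout. The reaction energy of this step is -5.2 kcal/mol at M06-2X/def2-TZVP, -3.3 kcal/mol at ωB97M-V/def2-TZVP, a shift of +1.9 kcal/mol. Among the 384 steps counted for this class, the same change of level shifts the reaction energy by +1.8 kcal/mol in the median, by +1.4 kcal/mol to +2.4 kcal/mol in eight of ten; this step, one of those counted, lies inside that span. For a further step of this class, the reaction energy at ωB97M-V/def2-TZVP is estimated as the one at M06-2X/def2-TZVP plus 1.8 kcal/mol, with a margin of 0.6 kcal/mol (how far the span above reaches from its median); that margin is on the change of level alone. On this step: -5.2 kcal/mol plus 1.8 kcal/mol gives -3.4 kcal/mol; the calculation at ωB97M-V/def2-TZVP has -3.3 kcal/mol; 0.1 kcal/mol apart, inside the margin.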